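Let us put the step on the board and read it slowly: `[CH:3]#[N+:2][S-:6].CC/[CH:8]=[CH:9]/C=O>>CC[C@H:8]1[S:6][N:2]=[CH:3][C@@H:9]1C=O`. On the left, C3 carries one hydrogen and a triple bond to N2, which bears the formal positive charge, and S6 sits on N2 with the formal negative charge. On the other partner, C9 carries the carbonyl group and C8 carries the ethyl group, and C9-C8 is the double bond between them. On the right, C3-C9 forms and S6-C8 forms, so two bonds form. C9-C8 drops to a single bond, and C3-N2 is drawn double on the right. The product is a five-membered ring. As drawn, from left to right, this step is a 1,3-dipolar cycloaddition of a nitrile sulfide to an alkene. The saddle point we are discussing has the s-trans shape at that carbonyl group.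

So we have a few questions for the board. How high is the barrier to this saddle point? Is that a single number, or does it depend on who computes it? And where does the step end?

We need a convention before we write anything down: energies are given in electronic energy at ωB97M-V/def2-TZVP//B3LYP-D3(BJ)/def2-SVP in the gas phase, unless something else is named, and a barrier is counted from the separated molecules. On that convention, the step has a barrier of 6.3 kcal/mol in electronic energy above the separated molecules at ωB97M-V/def2-TZVP//B3LYP-D3(BJ)/def2-SVP in the gas phase.

What becomes of this number when we keep the structures and exchange the level? On the geometries optimised at B3LYP-D3(BJ)/def2-SVP, the saddle point's and those of the minima on both sides, the barrier in electronic energy above the separated molecules in the gas phase comes to 2.4 kcal/mol at B3LYP-D3(BJ)/def2-SVP, 4.4 kcal/mol at B3LYP-D3(BJ)/def2-TZVP, 7.4 kcal/mol at M06-2X/def2-TZVP, 6.4 kcal/mol at ωB97X-D/def2-SVP and 6.3 kcal/mol at ωB97M-V/def2-TZVP.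

Now we take the level of the geometries as our reference and go along the row one entry at a time. We begin with the entry that shares its functional. Set against B3LYP-D3(BJ)/def2-SVP, B3LYP-D3(BJ)/def2-TZVP//B3LYP-D3(BJ)/def2-SVP raises the barrier, counted from the separated molecules, by 1.9 kcal/mol, both in electronic energy in the gas phase. The next entry goes up beside it on the board. Set against B3LYP-D3(BJ)/def2-SVP, M06-2X/def2-TZVP//B3LYP-D3(BJ)/def2-SVP raises the barrier, counted from the separated molecules, by 4.9 kcal/mol, both in electronic energy in the gas phase. One entry remains for us to write down. Set against B3LYP-D3(BJ)/def2-SVP, ωB97X-D/def2-SVP//B3LYP-D3(BJ)/def2-SVP raises the barrier, counted from the separated molecules, by 4.0 kcal/mol, both in electronic energy in the gas phase.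

That leaves the far end of the path, the ring on the right of our arrow. The path has a -30.8 kcal/mol reaction energy in electronic energy between the minima at the two ends of the path at B3LYP-D3(BJ)/def2-SVP in the gas phase. The step has a -41.1 kcal/mol reaction energy in electronic energy between the minima at the two ends of the path at ωB97M-V/def2-TZVP//B3LYP-D3(BJ)/def2-SVP in the gas phase.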